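The five-membered ring of `C[C:3]1=[CH:7][CH:1]=[CH:8]C1` carries a methyl group on C3, one end of its diene, while the other end, C8, bears a hydrogen. A ring methylene joins C3 to C8, and C7 and C1 complete the ring on the other side. The aldehyde `C1COC([CH:4]=[O:6])O1` has its carbonyl group, C4 and O6, attached directly to a five-membered dioxolane ring: C4 bears a hydrogen and the ring carbon that stands between the two ring oxygens. C3 and C8 are thus the two ends of the diene, and C4 and O6 are the two ends of the carbonyl group.

These ends can be joined in two ways. In the meta connection, drawn for the exo meta path as `C[C:3]1=[CH:7][CH:1]=[CH:8]C1.C1COC([CH:4]=[O:6])O1>>C[C@@:3]12C[C@@H:8]([CH:1]=[CH:7]1)[C@H:4](C1OCCO1)[O:6]2`, C8-C4 forms and C3-O6 forms. In the ortho connection, drawn for the exo ortho path as `C[C:3]1=[CH:7][CH:1]=[CH:8]C1.C1COC([CH:4]=[O:6])O1>>C[C@:3]12C[C@H:8]([CH:1]=[CH:7]1)[O:6][C@H:4]2C1OCCO1`, C3-C4 forms and C8-O6 forms. In either connection C1-C7 gains double-bond character, C8-C1 drops to a single bond, C7-C3 drops to a single bond and C4-O6 drops to a single bond. Each connection comes in an exo and an endo form, which makes four paths, and at each transition state the reacting atoms form a ring of six atoms. The endo meta path ends at `C[C@]12C=C[C@H](C1)[C@@H](C1OCCO1)O2`, and the endo ortho path ends at `C[C@@]12C=C[C@@H](C1)O[C@@H]2C1OCCO1`.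

From these structures the forecaster reasoned that regiochemistry would be the dominant question. It reasoned that C4 would be the electrophilic end of the carbonyl group and that O6 would be its nucleophilic end. The forecaster argued that the methyl donor on C3 would push the largest frontier coefficient onto the remote terminus C8. A C8-C4 bond was expected to get the best orbital match, with the oxygen then closing onto C3. The methyl group should also stabilise developing positive charge at C3. Both meta paths should therefore lie below both ortho paths. Among the meta paths the endo path was expected below the exo path, because exo would bring the dioxolane against the methylene bridge and the bridgehead. Among the ortho paths the exo path was expected below the endo path, because the dioxolane next to the methyl group would be worse placed if tucked under the diene.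

The level is ωB97M-V/def2-TZVP//B3LYP-D3(BJ)/def2-SVP in the gas phase, the energies are given in electronic energy and a barrier is counted from the separated molecules, unless something else is named. The blind forecast that the barriers would rise in the order the endo meta path, the exo meta path, the exo ortho path and the endo ortho path does not hold: in rising order of the barrier in electronic energy above the separated molecules at ωB97M-V/def2-TZVP//B3LYP-D3(BJ)/def2-SVP in the gas phase: the endo meta path, 10.4 kcal/mol; the exo meta path, 11.7 kcal/mol; the endo ortho path, 13.5 kcal/mol; the exo ortho path, 15.8 kcal/mol.

Each transition state can now be followed on its own. Charges are IAO charges and bond orders are Wiberg bond orders in the IAO basis, at B3LYP-D3(BJ)/def2-SVP. The transition state is central in all four paths. On average the two forming bonds stand at 41% of their change in bond order at the transition state of the exo meta path, and at the transition state of the exo meta path, C3-O6 is less advanced than C8-C4. The exo ortho structure makes the other pair of bonds: on average the two forming bonds stand at 44% of their change in bond order at the transition state of the exo ortho path, and C3-C4 is further along than C8-O6 at the transition state of the exo ortho path. The endo ortho structure makes that same pair: on average the two forming bonds stand at 43% of their change in bond order at the transition state of the endo ortho path, and at the transition state of the endo ortho path, C3-C4 is further along than C8-O6. The endo meta structure returns to the pair of the exo meta path: on average the two forming bonds stand at 40% of their change in bond order at the transition state of the endo meta path, and C8-C4 is further along than C3-O6 at the transition state of the endo meta path.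

Now the energies, pair by pair. Within the meta connection, the barrier in electronic energy above the separated molecules at ωB97M-V/def2-TZVP//B3LYP-D3(BJ)/def2-SVP in the gas phase of the exo meta path lies 1.3 kcal/mol above that of the endo meta path. The endo meta path is favoured over the exo meta path, of the paths computed. Across the two endo paths, the barrier in electronic energy above the separated molecules at ωB97M-V/def2-TZVP//B3LYP-D3(BJ)/def2-SVP in the gas phase of the endo meta path lies 3.1 kcal/mol below that of the endo ortho path. The series as a whole spans a range of 5.4 kcal/mol between the lowest and the highest value of the barrier in electronic energy above the separated molecules at ωB97M-V/def2-TZVP//B3LYP-D3(BJ)/def2-SVP in the gas phase in the series. The same four structures also carry a second set of energies. The exo meta path has a barrier of 6.9 kcal/mol in electronic energy above the separated molecules at B3LYP-D3(BJ)/def2-SVP in the gas phase on the exo meta path, and the exo ortho path has a barrier of 10.9 kcal/mol in electronic energy above the separated molecules at B3LYP-D3(BJ)/def2-SVP in the gas phase on the exo ortho path. The endo ortho path has a barrier of 9.2 kcal/mol in electronic energy above the separated molecules at B3LYP-D3(BJ)/def2-SVP in the gas phase on the endo ortho path, and the endo meta path has a barrier of 5.8 kcal/mol in electronic energy above the separated molecules at B3LYP-D3(BJ)/def2-SVP in the gas phase on the endo meta path.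

How evenly do the two new bonds share the change at each saddle point? In rising order of the synchronicity at the transition state: the endo meta path, 0.66, and the exo meta path, 0.67, about the same; the endo ortho path, 0.76, and the exo ortho path, 0.80, about the same.

The charges at the diene ends come next. The exo meta structure has -0.14 e on C8 at the transition state of the exo meta path and 0.16 e on C3. The endo meta structure has -0.15 e on C8 at the transition state of the endo meta path and 0.15 e on C3. The exo ortho structure has 0.02 e on C3 at the transition state of the exo ortho path and 0.00 e on C8. The endo ortho structure has 0.01 e on C3 at the transition state of the endo ortho path and 0.00 e on C8. Then comes the oxygen: in rising order of the charge on O6 at the transition state: the endo meta path, -0.53 e, and the exo meta path, -0.52 e, about the same; the endo ortho path, -0.49 e, and the exo ortho path, -0.49 e, about the same.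

Does the charge on O6 go along with the barrier here?

Among the four paths, in every pair that differs in both, the lower barrier in electronic energy above the separated molecules at ωB97M-V/def2-TZVP//B3LYP-D3(BJ)/def2-SVP in the gas phase goes with the more negative charge on O6 at the transition state; in two further pairs the barrier differs though that charge does not.

Now the reaction energies. In rising order of the reaction energy in electronic energy between the separate, relaxed molecules of the two sides at ωB97M-V/def2-TZVP//B3LYP-D3(BJ)/def2-SVP in the gas phase: the exo meta path, -19.1 kcal/mol, and the endo meta path, -18.3 kcal/mol, about the same; the exo ortho path, -16.6 kcal/mol, and the endo ortho path, -16.2 kcal/mol, about the same.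

Does the reaction energy go along with the barrier here?

Among the four paths, in every pair that differs in both, the lower barrier in electronic energy above the separated molecules at ωB97M-V/def2-TZVP//B3LYP-D3(BJ)/def2-SVP in the gas phase goes with the lower reaction energy between the separate, relaxed molecules of the two sides; in two further pairs the barrier differs though the reaction energy does not.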